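Notes on this step, groups at the reacting atoms, straight from the drawing: `C=[C:5](C)[CH:6]=O.[H]/N=C(\C)[NH2:7]>>[H]/N=C(\C)[NH:7][CH:6]=O.C=[CH:5]C`. C6 is an aldehyde carbon, bearing its doubly bonded oxygen and one hydrogen. Next to it stands C5, an alkene carbon with a methylene end and a methyl group. N7 is the amino nitrogen of an amidine, with two hydrogens, H7 being one of them, and it stands on a carbon that also has a methyl group and a doubly bonded imine nitrogen. A carbon-hydrogen bond forms, a carbon-nitrogen bond forms, a carbon-carbon bond breaks and a hydrogen-nitrogen bond breaks: this pattern the step shares with the other members of its class, steps that start from two molecules, all from a public data set, all recomputed at one level. Of a structure only the changing bonds, and which of them have an atom in common, decide on membership; 10 non-hydrogen atoms is the largest member's size. One molecule is the unsaturated aldehyde `C=[C:5](C)[CH:6]=O`, with its alkene and aldehyde groups joined through the single bond C5-C6. The other is the amidine `[H]/N=C(\C)[NH2:7]`. Each bond that breaks lies within one reactant: C5-C6 in the aldehyde, N7-H7 in the amidine. Each bond that forms joins an atom of one molecule to an atom of the other: H7-C5 forms, and N7-C6 forms. At the saddle point the reacting atoms H7, C5, C6 and N7 make a ring of four atoms. In the product `[H]/N=C(\C)[NH:7][CH:6]=O`, N7 now bears the formyl group and one hydrogen. In the product `C=[CH:5]C`, propene, C5 now bears the former H7. One level throughout, B3LYP-D3(BJ)/def2-SVP, geometries and harmonic frequencies included; 298.15 K, ideal gases at 1 atm each; in this class two molecules meet at the saddle point; each barrier is taken from the separated molecules. Three terms lead from the electronic barrier to the free energy of activation: zero-point energy, thermal enthalpy, and minus the temperature times the entropy, each as a change. This step's barrier is 63.2 kcal/mol in electronic energy and 71.5 kcal/mol in free energy: a correction of +8.3 kcal/mol. By itself the entropy term is +11.4 kcal/mol: two molecules that moved freely are one unit at the saddle point, and that motion is now vibration. Four in five of 88 counted steps of the class show a correction from +8.3 kcal/mol to +11.2 kcal/mol, median +9.7 kcal/mol; this step's correction lies at the lower end of that range. Adding 9.7 kcal/mol to the electronic barrier of each of these steps gave the one in free energy to within 1.5 kcal/mol in at least four cases in five: the margin to keep. This step's own sum, 72.9 kcal/mol, misses the computed 71.5 kcal/mol by 1.4 kcal/mol: inside the margin. With the geometries unchanged, a better level, ωB97M-V/def2-TZVP, gives this step an electronic barrier of 70.6 kcal/mol.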